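At the reactant end of the path, before any bond has started to change, both molecules are intact: the pyrone `O=c1o[cH:2][c:5](C(F)(F)F)[cH:9][cH:6]1` and the alkyne `CN(C)C(=O)[C:8]#[CH:4]`. The whole change is written `O=c1o[cH:2][c:5](C(F)(F)F)[cH:9][cH:6]1.CN(C)C(=O)[C:8]#[CH:4]>>CN(C)C(=O)[C:8]1=[CH:4][C@@H:6]2C(=O)O[C@H:2]1[C:5](C(F)(F)F)=[CH:9]2`. As drawn, from left to right, this step is a Diels-Alder reaction of a 2-pyrone with an alkyne.

The pyrone is a six-membered ring of five carbon atoms and one oxygen atom. Going round from that oxygen, the ring runs through C2, C5, C9 and C6 to the carbonyl carbon, which closes back onto the oxygen. Drawn with localised bonds, the ring has its two carbon-carbon double bonds at C5-C2 and C6-C9. C2 carries one hydrogen and is bonded to the ring oxygen. C5 carries the trifluoromethyl group. C9 carries one hydrogen and lies between C5 and C6. C6 carries one hydrogen and is bonded to the carbonyl carbon. The alkyne has two different ends: C4 carries one hydrogen, and C8 carries the dimethylamide group through that group's carbonyl carbon.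

Two bonds form in this step, C6-C4 and C2-C8. The hydrogen-bearing end of the alkyne thus joins the ring carbon next to the carbonyl carbon, and the amide-bearing end joins the ring carbon next to the ring oxygen. The new bond C2-C8 links two carbon atoms with substituted neighbours: C8 bears the dimethylamide group, and C5, next to C2, bears the trifluoromethyl group. Within the former pyrone ring, C5-C2 drops to a single bond and C6-C9 drops to a single bond, while C9-C5 rises to a double bond. C4-C8, the triple bond of the alkyne, drops to a double bond.

The product `CN(C)C(=O)[C:8]1=[CH:4][C@H:6]2[CH:9]=[C:5](C(F)(F)F)[C@@H:2]1OC2=O` is bicyclic. C2 and C6 are its bridgeheads, each with one hydrogen, and three bridges link them: C8 and C4 with their double bond, C5 and C9 with theirs, and the ester linkage of ring oxygen and carbonyl carbon, carried over from the pyrone.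

How far a bond has come means the share that it has made of its change in Wiberg bond order between the path's two ends; energies are electronic, at B3LYP-D3(BJ)/def2-SVP, in the gas phase, counted from the complex of the two partners. The barrier comes to 25.4 kcal/mol, the reaction energy to -29.1 kcal/mol. The saddle point has C6-C4 at 2.19 Å (bond order 0.35) and C2-C8 at 2.22 Å (bond order 0.32). There the two forming bonds have come 34% of their way on the mean; in its class, 157 steps computed alike, the median is 33% and eight of ten lie between 31% and 35%: this step lies at the upper edge of that span, within a point of its end. Up to a reaction energy of -31.9 kcal/mol, their median, these steps make up the more downhill half, with saddle points at a median of 32%; the other half at 34%: in this class the bonds have come less far at the saddle points of the more downhill steps; this step is of the less downhill half. From class to class: of the 154 classes computed alike, the third whose median reaction energies are the most downhill (-108.0 kcal/mol to -35.0 kcal/mol) has its classes' saddle points at a median of 26%, the middle third 39%, the third at the uphill end (-10.0 kcal/mol to +38.3 kcal/mol) 51%; this step's class, at -31.9 kcal/mol, is of the middle third; for related steps textbooks know this direction, the more downhill the earlier the saddle point, as the Hammond postulate. In this step's class the bonds have come within 2 points of the class's median in eight of ten or more of the steps: so much to allow for on a next step of the class; less far the more downhill that next step is.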